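`C[N+:7](C)([CH2:2][CH3:3])[O-:5]`

Two methyl groups, an ethyl group and a negatively charged oxygen sit on the positively charged nitrogen N7 in the step `C[N+:7](C)([CH2:2][CH3:3])[O-:5]>>[CH2:3]=[CH2:2].C[N:7](C)[OH:5]`. As drawn, from left to right, this step is a Cope elimination. The left side is one molecule, an amine oxide, with a formal plus charge on N7 and a formal minus charge on O5. The ethyl group is joined to N7 through its methylene carbon C2, and its methyl carbon C3 carries H3. Counted along the bonds, O5 and H3 are linked through the chain N7, C2, C3. The right side is two molecules. One is ethene, made up of C2 and C3 with their hydrogens. The other is dimethylhydroxylamine, in which N7 and O5 are both uncharged and O5 carries the former H3. The new bond on the product side is H3-O5. Gone from it are H3-C3 and C2-N7. C3-C2, drawn single on the left, rises to a double bond on the right. The class is one in which one molecule becomes two; everything here is at B3LYP-D3(BJ)/def2-SVP in the gas phase, the geometries and harmonic frequencies too; both reaction energies are differences between the separate, relaxed molecules of the two sides, product side less reactant side. For this step the calculation gives a reaction energy of 9.3 kcal/mol in electronic energy and of 5.1 kcal/mol with zero-point energy: its correction is -4.2 kcal/mol. Every vibration keeps some energy even at absolute zero, its zero-point energy; one molecule ends as two, so some vibrations have turned into free motion, and the product side holds less zero-point energy. Whatever the class, over 8,144 computed steps in which one molecule becomes two, the largest with 24 non-hydrogen atoms, the median correction is -3.8 kcal/mol, four in five from -5.0 kcal/mol to -2.4 kcal/mol; where no class is known, take 3.8 kcal/mol off the electronic reaction energy and keep a margin of 1.4 kcal/mol. Among 66 counted steps of this class the median correction is -4.0 kcal/mol; -4.3 kcal/mol to -3.6 kcal/mol holds four in five; this step lies inside that range. With the class known, take 4.0 kcal/mol off a further step's electronic reaction energy to get the one with zero-point energy, with a margin of 0.4 kcal/mol, that range's farthest reach from its median; the two margins come from how far the corrections scatter; the error of the level itself is in neither. On this step, by the count of molecules alone, 9.3 kcal/mol less 3.8 kcal/mol gives 5.5 kcal/mol, 0.4 kcal/mol from the computed 5.1 kcal/mol: inside the count's margin of 1.4 kcal/mol. The class's rule yields 9.3 kcal/mol less 4.0 kcal/mol, that is 5.3 kcal/mol, and leaves 0.2 kcal/mol to the computed 5.1 kcal/mol: inside the class's margin of 0.4 kcal/mol; the nearer estimate is the class's.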